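Notes to self on one step: `FC(F)[CH2:9][OH:1].FC(F)(F)c1ccc(C[CH:7]=[O:2])cc1>>FC(F)[CH:9]=[O:1].FC(F)(F)c1ccc(C[CH2:7][OH:2])cc1`.

On seeing these structures the forecaster pictured one cyclic transition state through which both hydrogens would travel. As drawn, from left to right, this step is an uncatalysed transfer of two hydrogens from an alcohol to a carbonyl group. Partner A is `[OH:1][CH2:9]C(F)F`, which bears O1, H9, H1 and C9, and partner B is `[O:2]=[CH:7]Cc1ccc(C(F)(F)F)cc1`, which bears O2 and C7. Reading the drawing: H9-C7 and H1-O2 form, H9-C9 and O1-H1 break, C9-O1 rises to a double bond and C7-O2 drops to a single bond. C9 carries the difluoromethyl group. C7 is the carbonyl carbon, joined through a methylene end to a ring that also bears the trifluoromethyl group.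

The forecaster reasoned that the difluoromethyl group would pull electron density out of the H9-C9 bond. It reasoned that C9 would then be a reluctant hydride source. The forecaster argued that the same group should also destabilise the new carbonyl at C9. The step should therefore be uphill in enthalpy, and that should push the transition state toward the product side. The forecaster expected the barrier to sit near the top of the range for an uncatalysed passage of this kind. The forecaster concluded that the transition state would be late. H1 should by then stand nearer O2 than O1, and the forecaster expected H1-O2 to be the shorter of those two bonds.

Now the calculation. Energies are given in enthalpy at ωB97M-V/def2-TZVP//B3LYP-D3(BJ)/def2-SVP in the gas phase and a barrier is counted from the complex of the two partners, unless something else is named. Take the energy apart at the saddle point. The 53.7 kcal/mol of electronic energy to distort partner A, the 16.4 kcal/mol of electronic energy to distort partner B and the electronic interaction energy of -49.9 kcal/mol between them add up to the barrier of 20.2 kcal/mol in electronic energy above the separated molecules at B3LYP-D3(BJ)/def2-SVP in the gas phase. The frontier orbitals give a second view of the two partners. Partner A offers the HOMO of partner A at -7.9 eV at B3LYP-D3(BJ)/def2-SVP, and partner B offers the LUMO of partner B at -1.1 eV at B3LYP-D3(BJ)/def2-SVP. Pairing them the other way brings in the HOMO of partner B at -7.2 eV at B3LYP-D3(BJ)/def2-SVP and the LUMO of partner A at 1.0 eV at B3LYP-D3(BJ)/def2-SVP. The gap from the HOMO of partner A to the LUMO of partner B at B3LYP-D3(BJ)/def2-SVP, 6.8 eV, is smaller than the gap from the HOMO of partner B to the LUMO of partner A at B3LYP-D3(BJ)/def2-SVP, 8.2 eV. The overall balance of the step comes to a reaction energy of 5.0 kcal/mol at ωB97M-V/def2-TZVP//B3LYP-D3(BJ)/def2-SVP in the gas phase, in enthalpy, between the minima at the two ends of the path. Now the height itself: the optimised path has a 33.1 kcal/mol barrier at ωB97M-V/def2-TZVP//B3LYP-D3(BJ)/def2-SVP in the gas phase, in enthalpy, above the complex of the two partners. The blind forecast of 40.0 kcal/mol for the barrier in enthalpy above the complex of the two partners at ωB97M-V/def2-TZVP//B3LYP-D3(BJ)/def2-SVP in the gas phase proved 6.9 kcal/mol too high.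

Then the structure at the top of that climb. It carries a single imaginary frequency of 1491i cm-1. O1-H1 makes up 30% of the stretching of the four forming and breaking bonds in the imaginary mode, and H1-O2 makes up 28% of the stretching of the four forming and breaking bonds in the imaginary mode. For the two bonds to H9, H9-C7 makes up 21% of the stretching of the four forming and breaking bonds in the imaginary mode, and H9-C9 makes up 21% of the stretching of the four forming and breaking bonds in the imaginary mode.

The charges are IAO charges and the bond orders are of Wiberg's kind, in the IAO basis, at B3LYP-D3(BJ)/def2-SVP. H1 starts on O1, with O1-H1 measuring 0.97 Å at the reactant end of the path. The same bond then shows O1-H1 measuring 1.22 Å at the transition state. The forecast of 1.32 Å for O1-H1 proved 0.10 Å too long, which counts as a hit. H1 ends on O2, with H1-O2 measuring 0.97 Å at the product end of the path. Along the way that bond shows H1-O2 measuring 1.16 Å at the transition state. The forecast of 1.12 Å for H1-O2 proved 0.04 Å too short, which counts as a hit. H9 sits between its two carbons with H9-C9 measuring 1.35 Å and H9-C7 measuring 1.35 Å. The bond orders in that structure give a bond order of 0.46 for H9-C7 and a bond order of 0.46 for H9-C9. Around H1 they give a bond order of 0.46 for H1-O2 and a bond order of 0.41 for O1-H1.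

On the course of the change, along the path the bonds change in one stage. Along the path H1-O2 and H9-C7 change together. How far have the bonds come? H1-O2 stands at 54% of its change in bond order at the transition state, and O1-H1 stands at 53% of its change in bond order. On the H9 side, H9-C7 stands at 49% of its change in bond order, and H9-C9 stands at 50% of its change in bond order. The four forming and breaking bonds have made 52% of their change in bond order on average. The blind forecast that the transition state would be late does not hold: the transition state is central.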